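`O=[C:8]=[C:3](F)F.CCOC(=O)[C:9]#[CH:6]`

Two bonds have to form, C3-C9 and C8-C6, and the drawing says which: `O=[C:8]=[C:3](F)F.CCOC(=O)[C:9]#[CH:6]>>CCOC(=O)[C:9]1=[CH:6][C:8](=O)[C:3]1(F)F`. No bond breaks outright. C3-C8 drops to a single bond. C6-C9 is drawn triple on the left and double on the right. I read the atoms one at a time. C8 is the central ketene carbon, and it keeps its oxygen. C3 is the neighbouring carbon, and it keeps both fluorines. C9 is the alkyne carbon that carries the ester group. C6 is the alkyne carbon that carries the hydrogen. The labels settle the pairing: C3 goes to C9, C8 goes to C6. I write that down and move on. The product on the right has a four-membered ring. Its atoms run C3, C8, C6, C9 and back to C3. The ester group ends up on C9, next to C3 with its fluorines. The ketone carbon C8 stands next to C6, which still has its hydrogen. The step drawn here, read from left to right, is a [2+2] cycloaddition of a ketene with an alkyne to a cyclobutenone.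

That fixes the connectivity. What stays open is the path, so I follow it from the reactant end. I need the ground rules for the numbers. Unless something else is named, an energy here is an electronic energy at B3LYP-D3(BJ)/def2-SVP in the gas phase and a barrier is counted from the complex of the two partners. Charges are IAO charges and bond orders are Wiberg bond orders in the IAO basis. I keep my eyes on C3-C9 and C8-C6. Once 1% of the stretch of the path in which the bonds change lies behind, the electronic energy at B3LYP-D3(BJ)/def2-SVP in the gas phase has come to 8.6 kcal/mol above the complex of the two partners; C3-C9 measures 2.91 Å (bond order 0.02), C8-C6 measures 2.43 Å (0.09).

Now the height. How high is the barrier? The calculation gives a 12.1 kcal/mol barrier at B3LYP-D3(BJ)/def2-SVP in the gas phase, in electronic energy, above the complex of the two partners. Beside it I set a 14.7 kcal/mol barrier at ωB97M-V/def2-TZVP//B3LYP-D3(BJ)/def2-SVP in the gas phase, in electronic energy, above the complex of the two partners. Where does the transition state lie? 15% of the stretch of the path in which the bonds change lies before the transition state. How much of the bond change has happened there? The two forming bonds have made 20% of their change in bond order at the transition state, on average: by that measure (under 40% early, over 60% late) it is early; where it lies on the way, in per cent of the stretch, is another measure. Which of the two new bonds has come further at that point? At the transition state, C8-C6 is further along than C3-C9. I note that and keep going. Do C3-C9 and C8-C6 change together or one after the other? Along the path C3-C9 lags behind C8-C6. At what point of the stretch is each of them half changed? C8-C6 is half changed at 21% of the stretch of the path in which the bonds change. C3-C9 is half changed at 68% of that stretch. The path runs in two stages through a single transition state, with no minimum between them.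

Then I return to C3-C9 and C8-C6. Once 100% of the stretch of the path in which the bonds change lies behind, the electronic energy at B3LYP-D3(BJ)/def2-SVP in the gas phase has come to 38.5 kcal/mol below the complex of the two partners; C3-C9 measures 1.64 Å (bond order 0.87), C8-C6 measures 1.49 Å (0.99). At 100% of that stretch the path is not yet at its end: the energy there lies 29.1 kcal/mol above the minimum at the product end of the path. The computed step carries a -67.6 kcal/mol reaction energy at B3LYP-D3(BJ)/def2-SVP in the gas phase, in electronic energy, between the minima at the two ends of the path.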